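The forecaster could see the structures, the two bonds that change, the level and the medium, and it knew what was asked; it could see no number from the calculation. The drawing is this: `c1(ccccc1)OC(=O)[C@H]1ON=C(c2[c:4]([Cl:5])[nH]c(CCCC)n2)C1.C(C[NH2:6])C>>C(Cc1[nH][c:4](c(C2C[C@H](ON=2)C(Oc2ccccc2)=O)n1)[NH2+:6]CCC)CC.[Cl-:5]`. What happens here is an attack by a neutral amine at a chlorine-bearing heteroaryl carbon.

C4 is a carbon of the five-membered ring with two nitrogens, and it carries Cl5. N6 is the nitrogen of the propylamine. C4-N6 forms and C4-Cl5 breaks. On the product side N6 carries a positive charge, and chloride stands apart as an anion.

The forecaster reasoned that two neutral molecules give a cation and an anion here, with no base present. It expected that to be strongly uphill in the gas phase. The forecaster judged the ring a poor electrophile, since the ring nitrogen bearing hydrogen should donate into C4. Some help should come only from the carbon-nitrogen double bond of the other ring and from the imine nitrogen. Bringing two molecules together should add an entropy cost. All this should push the barrier up.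

The forecaster reasoned that products lying so high would make the transition state late. N6 should then sit close to a full bond at C4. C4-Cl5 should be stretched, with chloride pulling away. The forecaster thought that the ring hydrogen on nitrogen and the ammonium hydrogens could partly stabilise that chloride in a compact geometry.

Now the calculation. The neural network potential OrbMol v2 produced geometries and energies. Gas-phase free energy (low modes after Grimme, 298 K, 1 atm) is meant, measured from the separated molecules.

For this attack on C4 the calculation shows a barrier of 35.0 kcal/mol. The blind guess of 50.0 kcal/mol for the barrier ended up 15.0 kcal/mol too high. The path began from one initial conformer.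

Next come the two bonds. Bond orders (Wiberg) and charges are from GFN2-xTB. For the bond to the amine nitrogen, the reference is C4-N6 at 1.43 Å at the path's end. The computed saddle point has a C4-N6 bond order of 0.43 at the saddle, with C4-N6 at 1.83 Å in the transition structure. The guess of 1.63 Å for C4-N6 turned out 0.20 Å too short.

On the chlorine side, the substrate shows C4-Cl5 measuring 1.70 Å in the path's first minimum. The optimised saddle point has a C4-Cl5 bond order of 0.89 in the transition state, with C4-Cl5 measuring 1.81 Å at the saddle. The guess of 2.40 Å for C4-Cl5 came out 0.59 Å too long. The potential mimics ωB97M-V in def2-TZVPD. One shift fitted to DFT on steps of this kind lowered the energy of the saddle point by three tenths of a kcal/mol.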